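`C/[C:1](O)=[N:6]\[CH:9]=[CH:4]\C`

Both members share one chain of four reacting atoms, C1, N6, C9 and C4. In the hydrogen member, `C/[C:1](O)=[N:6]\[CH:9]=[CH:4]\C`, C1 carries a hydroxyl and a methyl group and is doubly bonded to N6, N6 is singly bonded to C9, and C9 is doubly bonded to C4, which bears a methyl group. The ring of four atoms in `C[C:1]1(O)[N:6]=[CH:9][CH:4]1C` arises when C1-C4 forms. Along with that, C1-N6 drops to a single bond, C9-N6 rises to a double bond, and C9-C4 drops to a single bond. The amino member, `C/[C:1](O)=[N:6]\[C:9](N)=[CH:4]\C`, differs in the group on C9 alone. C9 takes no part in the new bond. It stands next to C4, one end of that bond, and it is an atom whose two bonds within the chain both change.

From the structures alone, the forecaster reasoned that C1 should be the electrophilic end of the closing bond. It reasoned that the lone pair of the amino group would push density onto C4 and would make that carbon a nucleophile. The closure would then have a polar component in the amino member, and the positive character building at C9 was expected to spread onto the amino nitrogen. The hydrogen member was expected to lack this assistance. The forecaster argued that the amino product, with C9 doubly bonded to N6 and singly bonded to the amino nitrogen, would be specially stabilized, and that part of this should reach the transition state.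

A convention for the energies comes before the outcome: unless something else is named, an energy here is an electronic energy at ωB97M-V/def2-TZVP on geometries from B3LYP-D3(BJ)/def2-SVP in the gas phase, and a barrier is counted from the minimum at the reactant end of the path. On the two barriers, the blind forecast that the amino member would have the lower barrier holds: the barrier in electronic energy above the minimum at the reactant end of the path at ωB97M-V/def2-TZVP//B3LYP-D3(BJ)/def2-SVP in the gas phase for the amino member, 31.3 kcal/mol, is lower than that for the hydrogen member, 40.4 kcal/mol. For the effect of the one change, the calculation gives that the barrier in electronic energy above the minimum at the reactant end of the path at ωB97M-V/def2-TZVP//B3LYP-D3(BJ)/def2-SVP in the gas phase of the amino member lies 9.1 kcal/mol below that of the hydrogen member. On its size, the blind forecast of 5.0 kcal/mol for the gap by which the amino member would lie below the other, both barriers taken in electronic energy above the minimum at the reactant end of the path at ωB97M-V/def2-TZVP//B3LYP-D3(BJ)/def2-SVP in the gas phase, came out 4.1 kcal/mol too small.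

The end points of the two paths are the next thing to set side by side, and there the calculation gives that the reaction energy in electronic energy between the minima at the two ends of the path at ωB97M-V/def2-TZVP//B3LYP-D3(BJ)/def2-SVP in the gas phase for the hydrogen member, 15.4 kcal/mol, is higher than that for the amino member, 5.1 kcal/mol.

The transition states follow, and C1-C4 is the bond to ask about. One definition is needed here: by bond order is meant the Wiberg bond order in the IAO basis, at B3LYP-D3(BJ)/def2-SVP. By that count, the share of its change in bond order that C1-C4 has made at the transition state of the hydrogen member, 51%, and that at the transition state of the amino member, 47%, are about the same. According to the calculation, the transition state is central in both members. The separation of the two closing carbons is the remaining quantity, and the calculation finds that C1-C4 at the transition state of the amino member, 2.14 Å, is longer than that bond at the transition state of the hydrogen member, 2.08 Å. How does the C1-C4 distance at the transition state go with the barrier in this pair? In this pair the lower barrier in electronic energy above the minimum at the reactant end of the path at ωB97M-V/def2-TZVP//B3LYP-D3(BJ)/def2-SVP in the gas phase goes with the longer C1-C4 distance at the transition state.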